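Put the drawn reaction in front of you: `Fc1ccccc1[C:10]([CH:1]=[C:6]=[O:5])=[O:7].[CH:2]#[CH:8]>>Fc1ccccc1-[c:10]1[cH:1][c:6](=[O:5])[cH:8][cH:2][o:7]1`. What sits on and around the reacting atoms? Take the left-hand molecule. O7 is a carbonyl oxygen, double-bonded to C10. C10 carries a benzene ring, and that ring has a fluorine on the carbon next to the point of attachment. C10 also holds C1, a carbon with one hydrogen. C1 is double-bonded to C6, and C6 is double-bonded to O5, so C6 is the central carbon of the ketene unit and bears no hydrogen. And the partner? It is ethyne: C2 and C8 are joined by a triple bond, and each carries one hydrogen. You find no substituent on either of these two carbons.

The step drawn here, read from left to right, is a [4+2] cycloaddition of an alpha-oxoketene with an alkyne to a 4H-pyran-4-one.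

Which bonds must form? Follow the labels into the product. O7 is now bonded to C2, so O7-C2 forms, a new carbon-oxygen bond. C6 is now bonded to C8, so C6-C8 forms, a new carbon-carbon bond. That makes two bonds formed, and as drawn no bond breaks: atoms joined on the left stay joined on the right.

What happens to the bonds already there? Compare the two sides as drawn. O7-C10 drops to a single bond. C10-C1 rises to a double bond. C1-C6 drops to a single bond. C2-C8 goes from a triple bond to a double bond.

Now walk round the product. You pass O7, C10, C1, C6, C8 and C2, and then you are back at O7: a six-membered ring. O5 stands outside that ring as the carbonyl oxygen on C6. Where have the groups gone? The fluorinated benzene ring is still on C10, which now sits beside the ring oxygen O7. C1, C8 and C2 each keep their one hydrogen.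

Energies are electronic, at B3LYP-D3(BJ)/def2-SVP in the gas phase, counted from the complex of the two partners; how far a bond has come means the share made of its change in Wiberg bond order between the path's two ends. The barrier comes to 20.8 kcal/mol, the reaction energy to -58.1 kcal/mol. At the saddle point O7-C2 measures 2.16 Å (bond order 0.20) and C6-C8 measures 2.08 Å (bond order 0.33). The 292 steps of its class, computed alike, have a median of 24% for how far the two forming bonds have come at the saddle point, and eight of ten lie between 15% and 27%; here it is 24% on the mean: this step lies inside that span. Up to a reaction energy of -58.4 kcal/mol, their median, these steps make up the more downhill half, with saddle points at a median of 23%; the other half at 25%: in this class the bonds have come less far at the saddle points of the more downhill steps; this step is of the less downhill half. Beside two other classes computed alike, from the most downhill on, each with its median reaction energy and the median of how far the bonds have come at its saddle points: this step's own class, 292 steps: -58.4 kcal/mol, 24%; 61 steps of the kind a 1,3-dipolar cycloaddition of a diazo compound to a nitrile: -9.4 kcal/mol, 33%; 60 steps of the kind a loss of carbon dioxide from a 4-alkylidene beta-lactone to an allene: -3.3 kcal/mol, 61%. Of every 100 steps of this step's class 0 have the bond in O7-C2's place further along at the saddle point, 65 the one in C6-C8's place, and in 35 the two are level or no call can be made; for this step no call can be made. In this step's class the bonds have come within 9 points of the class's median in eight of ten or more of the steps: so much to allow for on a next step of the class; less far the more downhill that next step is.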